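The bonds to be made and broken are read from the labelled reaction `C[C:2](=[O:5])[CH:1]=[C:9]=[O:7].CCOC(=O)[C:10]#[CH:8]>>CCOC(=O)[c:10]1[o:5][c:2](C)[cH:1][c:9](=[O:7])[cH:8]1`. The step drawn here, read from left to right, is a [4+2] cycloaddition of an alpha-oxoketene with an alkyne to a 4H-pyran-4-one. Two bonds form, O5-C10 and C9-C8, and no bond breaks. In the alpha-oxoketene, O5 is the oxygen of the acetyl group: it is doubly bonded to C2, which also carries a methyl group and a single bond to C1. C1 bears one hydrogen and is doubly bonded to C9, which is in turn doubly bonded to O7. The alkyne is terminal: C8 bears a hydrogen, and C10 bears the ethyl ester group through its carbonyl carbon. C2-C1 rises to a double bond, O5-C2 drops to a single bond, and C1-C9 drops to a single bond. C10-C8, a triple bond in the alkyne, is a double bond in the product. The product ring has six atoms, O5, C2, C1, C9, C8 and C10, linked in that sequence. The methyl group on C2 and the ester group on C10 stand on the two ring neighbours of O5, and O7 is the ketone oxygen on C9. The geometries are those optimised in the gas phase, and a solvent model enters by single-point energies on them; the barriers told here are electronic energies, all at B3LYP-D3(BJ)/def2-SVP; as its zero a barrier has the separated molecules. In the gas phase this step's barrier is 15.2 kcal/mol; in a conductor-like polarizable continuum model of toluene it is 16.9 kcal/mol: a change of +1.7 kcal/mol. Across the 277 steps counted in this class, eight of ten shifts lie from +0.8 kcal/mol to +1.8 kcal/mol, around a median of +1.4 kcal/mol; this step belongs to those counted and lies within that span. As for a further step of this class, to get the barrier in the conductor-like model of toluene, add 1.4 kcal/mol to the one in the gas phase; the margin on that is 0.6 kcal/mol, the span's greatest distance from the median; that margin is on the change of medium alone. Worked through for this step, 15.2 kcal/mol plus 1.4 kcal/mol equals 16.6 kcal/mol; the calculation in the conductor-like model of toluene gives 16.9 kcal/mol, so that 0.3 kcal/mol lies between the two, inside the margin; the barrier in the gas phase, left as it is, lies 1.7 kcal/mol from the value computed in the conductor-like model of toluene. With the geometries unchanged, a better level, ωB97M-V/def2-TZVP, gives this step a gas-phase barrier of 24.0 kcal/mol.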